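`F[C:5]1=[CH:1][C@H:2]2O[C@@H:7]1[CH:9]=[CH:3]2>>F[C:5]#[CH:1].o1[cH:2][cH:3][cH:9][cH:7]1`

`FC(F)(F)[C:5]1=[CH:1][C@H:2]2O[C@@H:7]1[CH:9]=[CH:3]2>>FC(F)(F)[C:5]#[CH:1].o1[cH:2][cH:3][cH:9][cH:7]1`

As drawn, from left to right, either reaction is a retro-Diels-Alder loss of an alkyne from a 7-oxanorbornadiene to a furan.

Same in the fluoro member and the trifluoromethyl member: the bicyclic skeleton, the atom labels and the bonds that change. The skeleton is a six-membered carbon ring, running C1, C2, C3, C9, C7, C5, with a ring oxygen bridging C2 and C7. It has two carbon-carbon double bonds, one between C5 and C1, the other between C3 and C9. Two bonds break, C2-C1 and C7-C5, and no new bond forms between atoms that were unconnected. C5-C1 rises to a triple bond. C3-C9 drops to a single bond. C2-C3 and C9-C7 each rise to a double bond. The oxygen stays bonded to C2 and C7.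

The one change between the members is the group on C5: a single fluorine atom in the fluoro member, a trifluoromethyl group attached through its carbon in the trifluoromethyl member. That puts the group directly on a reacting atom: the C7-C5 bond breaks, and the group stays on C5.

Products: C5 and C1 leave as the alkyne carrying that group, `C#CF` from the fluoro member and `C#CC(F)(F)F` from the trifluoromethyl member. C2, C3, C9, C7 and the oxygen remain as furan, `c1ccoc1`, in both.

The zero of both barriers is the reactant at its lowest located minimum; the level B3LYP-D3(BJ)/def2-SVP and the gas phase apply to every barrier here; gaps of 1.0 kcal/mol or less are left uncalled; both kinds of energy rest on the geometries computed at B3LYP-D3(BJ)/def2-SVP, and the harmonic frequencies are computed there too; the free energies are for 298.15 K, each molecule taken as an ideal gas at 1 atm.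

In electronic energy the barrier is 43.5 kcal/mol for the fluoro member and 35.4 kcal/mol for the trifluoromethyl member, a gap of 8.1 kcal/mol with the trifluoromethyl member as the lower.

In free energy, the fluoro member has a barrier of 39.8 kcal/mol and the trifluoromethyl member one of 32.1 kcal/mol: the two lie 7.7 kcal/mol apart, and the trifluoromethyl member has the lower barrier.

With the change of the kind of energy the fluoro member's barrier moves by -3.7 kcal/mol and the trifluoromethyl member's by -3.3 kcal/mol; the trifluoromethyl member's barrier less the fluoro member's makes a gap of -8.1 kcal/mol before the change and of -7.7 kcal/mol after, a move of 0.4 kcal/mol.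

Taking the counted pairs of the class together, 202 pairs of 157 reactions, the sizes of the moves have these medians: 3.7 kcal/mol for a barrier, 0.2 kcal/mol for a gap; for eight of ten gaps the move is 0.5 kcal/mol or less; 95 of the pairs have a gap that is called in electronic energy: in free energy the order is kept in 82 of these, turned round in none and too close to call in 13; this pair is among those counted.

If a further pair of this class is in question, the gap in electronic energy carries over to free energy as it is, within 0.5 kcal/mol in eight cases of ten; against a gap's 0.2 kcal/mol, a barrier's own median move is 3.7 kcal/mol: twice as much or more; none of these numbers says how accurate the harmonic treatment is.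

Here the gap moves by 0.4 kcal/mol, which is within the allowance of 0.5 kcal/mol; and the order stands: the lower barrier is the trifluoromethyl member's in electronic energy and in free energy.

How often such an estimate holds was counted on some computed cases of the class; for further cases it may hold less often.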